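What sits on the reacting atoms? In `COC=[C:2]=[O:7]` the ketene carbon C2 carries O7, and its neighbour outside the reacting set bears a methoxy group. In `O=[C:1]=[CH:3]C(F)(F)F` the ketene carbon C1 is double-bonded to C3, and C3 carries one hydrogen and the trifluoromethyl group. C3-C2 and C1-O7 are the new bonds. C3-C1 and C2-O7 each drop to a single bond. The product `CO/C=C1/OC(=O)[C@H]1C(F)(F)F` holds a four-membered ring.

As drawn, from left to right, this step is a [2+2] cycloaddition of two ketenes to a 4-alkylidene beta-lactone (the diketene type).

What could be said of the energy from these drawings alone? The forecaster reasoned that the methoxy group would feed electron density into its ketene and, mistakenly, that this would make C2 nucleophilic; a ketene's central carbon is its electrophilic site. The forecaster reasoned that the trifluoromethyl group would withdraw density and, again mistakenly, that this would let C3 accept the new bond from C2; the electrophilic carbon of the trifluoromethyl ketene is C1. The forecaster judged that this pairing should need a lower barrier than two unsubstituted ketenes. For the overall energy, the forecaster reasoned that trading two pi bonds for two sigma bonds should release energy. It reasoned that the four-membered ring and the lost ketene stabilization would take back part of that gain. It reasoned that the enol ether and the ester group would help the product.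

A sceptic first asks what any such number refers to. Barriers are counted from the separated molecules; unless something else is named they are given in electronic energy, in the gas phase, at ωB97M-V/def2-TZVP//B3LYP-D3(BJ)/def2-SVP.

How high is the saddle point, then? The calculation gives a barrier of 20.3 kcal/mol in electronic energy above the separated molecules at ωB97M-V/def2-TZVP//B3LYP-D3(BJ)/def2-SVP in the gas phase. The blind forecast of 17.0 kcal/mol for the barrier in electronic energy above the separated molecules at ωB97M-V/def2-TZVP//B3LYP-D3(BJ)/def2-SVP in the gas phase lies 3.3 kcal/mol under the calculated value.

And how far apart do the two sides lie? Here the result is a reaction energy of -36.1 kcal/mol in electronic energy between the separate, relaxed molecules of the two sides at ωB97M-V/def2-TZVP//B3LYP-D3(BJ)/def2-SVP in the gas phase. The blind forecast of -27.0 kcal/mol for the reaction energy in electronic energy between the separate, relaxed molecules of the two sides at ωB97M-V/def2-TZVP//B3LYP-D3(BJ)/def2-SVP in the gas phase lies 9.1 kcal/mol over the calculated value.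

Is bare electronic energy the only barrier worth quoting? With zero-point energy included, the computed value is a barrier of 21.6 kcal/mol in electronic energy with zero-point energy above the separated molecules at ωB97M-V/def2-TZVP//B3LYP-D3(BJ)/def2-SVP in the gas phase.

The enthalpy of activation is the heat content of the saddle point minus that of the separated molecules, with the vibrational, rotational and translational terms included. Here that quantity is a barrier of 21.0 kcal/mol in enthalpy above the separated molecules at ωB97M-V/def2-TZVP//B3LYP-D3(BJ)/def2-SVP in the gas phase.

Which free energy should one ask for? The harmonic treatment brings a barrier of 35.1 kcal/mol in free energy (harmonic, 1 atm) above the separated molecules at ωB97M-V/def2-TZVP//B3LYP-D3(BJ)/def2-SVP in the gas phase. Handling the low modes after Grimme brings a barrier of 35.3 kcal/mol in free energy (low modes after Grimme, 1 atm) above the separated molecules at ωB97M-V/def2-TZVP//B3LYP-D3(BJ)/def2-SVP in the gas phase. Does the standard state matter? The harmonic value on the other state is a barrier of 33.2 kcal/mol in free energy (harmonic, 1 M) above the separated molecules at ωB97M-V/def2-TZVP//B3LYP-D3(BJ)/def2-SVP in the gas phase. Its partner with the Grimme treatment is a barrier of 33.4 kcal/mol in free energy (low modes after Grimme, 1 M) above the separated molecules at ωB97M-V/def2-TZVP//B3LYP-D3(BJ)/def2-SVP in the gas phase.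

How much hangs on the method? Keeping the structures of the saddle point and of the minima on both sides as B3LYP-D3(BJ)/def2-SVP gave them, the barrier in electronic energy above the separated molecules in the gas phase is 16.6 kcal/mol at B3LYP-D3(BJ)/def2-SVP, 20.9 kcal/mol at B3LYP/6-31G(d), 20.9 kcal/mol at B3LYP-D3(BJ)/def2-TZVP, 18.7 kcal/mol at ωB97X-D/def2-SVP and 20.3 kcal/mol at ωB97M-V/def2-TZVP.

What does each departure from the geometry's own method do, taken singly? Set against B3LYP-D3(BJ)/def2-SVP, B3LYP/6-31G(d)//B3LYP-D3(BJ)/def2-SVP raises the barrier, counted from the separated molecules, by 4.3 kcal/mol, both in electronic energy in the gas phase. The larger basis comes next: set against B3LYP-D3(BJ)/def2-SVP, B3LYP-D3(BJ)/def2-TZVP//B3LYP-D3(BJ)/def2-SVP raises the barrier, counted from the separated molecules, by 4.3 kcal/mol, both in electronic energy in the gas phase. The remaining functional gives this: set against B3LYP-D3(BJ)/def2-SVP, ωB97X-D/def2-SVP//B3LYP-D3(BJ)/def2-SVP raises the barrier, counted from the separated molecules, by 2.1 kcal/mol, both in electronic energy in the gas phase.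

One question remains: what does a surrounding continuum do? Start with one solvent. Going from the gas phase to a conductor-like polarizable continuum model of toluene at B3LYP-D3(BJ)/def2-SVP, in electronic energy, lowers the barrier, counted from the separated molecules, by 1.3 kcal/mol. Its second model gives a separate answer: going from the gas phase to the SMD (solvation model based on density) continuum model of toluene at B3LYP-D3(BJ)/def2-SVP, in electronic energy, lowers the barrier, counted from the separated molecules, by 1.1 kcal/mol. Now the other solvent. Going from the gas phase to a conductor-like polarizable continuum model of acetonitrile at B3LYP-D3(BJ)/def2-SVP, in electronic energy, lowers the barrier, counted from the separated molecules, by 2.4 kcal/mol. Its second model closes the account: going from the gas phase to the SMD (solvation model based on density) continuum model of acetonitrile at B3LYP-D3(BJ)/def2-SVP, in electronic energy, lowers the barrier, counted from the separated molecules, by 2.8 kcal/mol.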